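Student: How high is the barrier of this exchange step, and what do the other levels of theory say about it?

Let us begin with the two molecules as drawn. In `[H]/N=[CH:5]\[O:2]N` the carbon C5 carries an imine nitrogen by a double bond and the oxygen O2 by a single bond, and O2 in turn bears an amino group. In `N[CH:8]=[O:3]` the carbon C8 carries an amino group and is joined to O3 by a double bond. The product is `[H]/N=[CH:5]\[O:3][CH:8](N)[O:2]N`. Reading from one side to the other, O2-C8 forms and C5-O3 forms, while C5-O2 breaks. The bond C8-O3 drops to a single bond. In effect O2 with its amino group passes from C5 to C8, and O3 takes the vacated place on C5. At the saddle point the reacting atoms C5, O2, C8 and O3 form a ring of four atoms.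

Before any energy, the convention: energies are given in electronic energy at B3LYP-D3(BJ)/def2-SVP in the gas phase, unless something else is named, and a barrier is counted from the separated molecules. The saddle point and the minima on both sides were optimised there, and every other level is a single point on those geometries. How high is the barrier at the geometry's own level? The calculation finds a 55.3 kcal/mol barrier in electronic energy above the separated molecules at B3LYP-D3(BJ)/def2-SVP in the gas phase.

What does each of the other levels give for this saddle point? We take them by name, starting with the level that keeps the basis set of the optimisation. Here the computed value is a 59.6 kcal/mol barrier in electronic energy above the separated molecules at B3LYP/def2-SVP//B3LYP-D3(BJ)/def2-SVP in the gas phase; going from B3LYP-D3(BJ)/def2-SVP to B3LYP/def2-SVP//B3LYP-D3(BJ)/def2-SVP, in electronic energy in the gas phase, raises the barrier, counted from the separated molecules, by 4.2 kcal/mol. Next come the two levels with the other basis set. One of them yields a 59.9 kcal/mol barrier in electronic energy above the separated molecules at M06-2X/def2-TZVP//B3LYP-D3(BJ)/def2-SVP in the gas phase, and going from B3LYP-D3(BJ)/def2-SVP to M06-2X/def2-TZVP//B3LYP-D3(BJ)/def2-SVP, in electronic energy in the gas phase, raises the barrier, counted from the separated molecules, by 4.6 kcal/mol. The remaining level has a 58.8 kcal/mol barrier in electronic energy above the separated molecules at ωB97M-V/def2-TZVP//B3LYP-D3(BJ)/def2-SVP in the gas phase. As for its shift, going from B3LYP-D3(BJ)/def2-SVP to ωB97M-V/def2-TZVP//B3LYP-D3(BJ)/def2-SVP, in electronic energy in the gas phase, raises the barrier, counted from the separated molecules, by 3.5 kcal/mol.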